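Which groups sit on or next to the reacting atoms in `CC[C:4]#[N+:2][CH2-:3].C[C:1]#[C:9]c1c(F)c(F)c(F)c(F)c1F>>CC[C:4]1=[N:2][CH2:3][C:9](c2c(F)c(F)c(F)c(F)c2F)=[C:1]1C`? As drawn, from left to right, this step is a 1,3-dipolar cycloaddition of a nitrile ylide to an alkyne.

What stands at each end of the nitrile ylide? An ethyl group sits on C4, and a carbon-nitrogen triple bond links that atom to N2, which bears the formal positive charge. N2 is bonded to C3, a methylene end that bears the formal negative charge.

What does the alkyne bring? Its triple bond is C1-C9. A methyl group sits on C1 and a pentafluorophenyl ring sits on C9, with a fluorine atom on each of the five ring carbons that are not bonded to C9.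

Which atoms become bonded? Two bonds form, C4-C1 and C3-C9. C4-C1 joins the carbon with the ethyl group to the carbon with the methyl group. C3-C9 joins the methylene end to the carbon with the pentafluorophenyl ring.

What is new in the product? A five-membered ring now holds C4, N2, C3, C9 and C1, and the molecule carries no formal charges. C1-C9 is a double bond in this ring, and a carbon-nitrogen double bond runs from C4 to N2.

Barriers from the complex of the two partners, in electronic energy, in the gas phase, on geometries optimised at B3LYP-D3(BJ)/def2-SVP.

At B3LYP/def2-SVP this step's barrier is 12.0 kcal/mol, at B3LYP-D3(BJ)/def2-SVP 9.2 kcal/mol: a move by -2.8 kcal/mol. Of its class 42 steps are computed alike: for them that move has a median of -1.7 kcal/mol, and eight of ten lie between -2.8 kcal/mol and -0.5 kcal/mol: this step lies at the lower edge of that span. What carries over to a next step computed alike is the barrier at B3LYP/def2-SVP plus the class's median, with an allowance of 1.2 kcal/mol, as an estimate of the barrier at B3LYP-D3(BJ)/def2-SVP: the sum lay that near in eight of ten or more of the steps counted. Taken as it is, this step's barrier at B3LYP/def2-SVP misses the one at B3LYP-D3(BJ)/def2-SVP by 2.8 kcal/mol; adding the median gives 10.3 kcal/mol and leaves 1.1 kcal/mol: within the allowance. None of the 42 steps counted is this step.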